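Which bonds change in this step, `CO[C:2]1=[N:1][C@H:8](c2ccc(F)cc2)[CH2:4]1>>CO[C:2](/[N:1]=[CH:8]\c1ccc(F)cc1)=[CH2:4]`, and what does each reacting atom carry through it?

One bond breaks, C4-C8, and no new connection between atoms forms. The other three changes are changes of order: C4-C2 rises to a double bond, N1-C8 rises to a double bond, and C2-N1 drops to a single bond.

The step drawn here, read from left to right, is a four-electron ring opening of a 1-azetine.

Let us go round the reactant, `CO[C:2]1=[N:1][C@H:8](c2ccc(F)cc2)[CH2:4]1`, one atom at a time. It is a four-membered ring of one nitrogen and three carbons. N1 is joined to C2 by the double bond of the ring and to C8 by a single bond, and it carries nothing outside the ring. C2 carries a methoxy group, attached through its oxygen. C4 is the methylene carbon of the ring, with two hydrogens, and it lies between C2 and C8. C8 carries one hydrogen and a para-fluorophenyl group, and it is the one stereocentre of the molecule. None of the bonds of the methoxy group or of the benzene ring stands among the four that change.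

The product, `[CH2:4]=[C:2](/[N:1]=[CH:8]\c1ccc(F)cc1)OC`, is an open chain. New in it are two double bonds, one on each side of N1. C2 is now an alkene carbon bearing the methoxy group, with C4 as its methylene end, and C8 is now an imine carbon bearing its hydrogen and the para-fluorophenyl group, with its stereocentre gone.

Counted from the reactant at its lowest located minimum: electronic energies, gas phase, geometries from B3LYP-D3(BJ)/def2-SVP throughout.

This step's barrier is 36.8 kcal/mol at B3LYP-D3(BJ)/def2-SVP and 35.7 kcal/mol at B3LYP-D3(BJ)/def2-TZVP: it moves by -1.1 kcal/mol.

Of its class 328 steps are computed alike: for them that move has a median of -1.3 kcal/mol, and eight of ten lie between -1.7 kcal/mol and -0.7 kcal/mol: this step lies inside that span.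

For a next step of this class computed alike: add the class's median to the barrier at B3LYP-D3(BJ)/def2-SVP and allow for 0.6 kcal/mol: so near the sum came to the barrier at B3LYP-D3(BJ)/def2-TZVP in eight of ten or more of these steps.

For this step too the sum came within the allowance: 35.5 kcal/mol, 0.2 kcal/mol from its barrier at B3LYP-D3(BJ)/def2-TZVP.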